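What changes in the step `C/[CH:8]=[CH:4]/[CH2:2][SiH2:9]c1cc(F)cc(F)c1>>C[C@H:8]([CH:4]=[CH2:2])[SiH2:9]c1cc(F)cc(F)c1`, and how high is its barrier? The step drawn here, read from left to right, is a 1,3-silyl shift of an allylsilane. The bond to be made is Si9-C8 and the bond to be broken is Si9-C2. Both bonds belong to the same silicon atom, Si9, which leaves C2 for C8 at the other end of the three-carbon unit C2, C4, C8. The two remaining changes lie inside that unit: C4-C8 drops to a single bond and C2-C4 rises to a double bond.

The reactant is open-chain apart from the aryl ring on silicon. Its carbon chain runs from a methyl group through C8 and C4 to C2, with a trans double bond between C8 and C4: the methyl group and C2 stand on opposite sides of it. C8 bears one hydrogen and the methyl group, and C4 bears one hydrogen. C2 is a methylene group, bonded to C4 and to Si9. Si9 bears two hydrogens, C2 and a phenyl ring with fluorine atoms at both positions meta to silicon. The ring and the two hydrogens stay on Si9 throughout the step as drawn, and no ring forms or opens.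

New in the product are the bond Si9-C8 and the terminal double bond C2-C4, which makes C2 a methylene end with no bond to silicon. C8 now bears four different groups, a hydrogen, the methyl group, the silyl group and a vinyl group, and is a stereocentre, drawn as a single configuration.

Gas phase, electronic energies, barriers from the reactant at its lowest located minimum; the geometries come from B3LYP-D3(BJ)/def2-SVP. Between B3LYP-D3(BJ)/def2-SVP and ωB97M-V/def2-TZVP this step's barrier moves by -3.0 kcal/mol: from 48.7 kcal/mol to 45.7 kcal/mol. The 138 steps of its class computed alike show -1.5 kcal/mol in the median for that change, eight of ten between -2.7 kcal/mol and 0.0 kcal/mol: this step lies under the lower end of that span. The barrier at B3LYP-D3(BJ)/def2-SVP with the class's median added came within 1.5 kcal/mol of the barrier at ωB97M-V/def2-TZVP in eight of ten or more of these steps: allow for as much on a next step of the class. This step's own sum, 47.2 kcal/mol, misses its barrier at ωB97M-V/def2-TZVP by 1.5 kcal/mol: within the allowance; that allowance is the span's longer side: a step can lie beyond the nearer end of the span and within the allowance; without the median added the miss is 3.0 kcal/mol; this step is itself among the 138 steps counted.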